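How high is the barrier for this step? We put the drawing on the board and read it before we reach for any energy.

`[RhH2+:3]<-1(<-[P:2](C)(C)C)(<-[P:6](C)(C)C)(<-[OH]C)<-[CH:4](Cn2c3ncnc(c3nc2)-c2occc2)=[CH2:1]1>>[RhH+:3](<-[OH]C)(<-[P:6](C)(C)C)([C@@H:4]([CH3:1])Cn1cnc2c(ncnc12)-c1occc1)<-[P:2](C)(C)C`

What happens here is a hydride shift from a cationic rhodium dihydride to the end carbon of a bound alkene. Before we read further, we note where our values come from. The origin of both energies and geometries is the neural network potential OrbMol v2. Now we go from the metal outward. Rh3 carries H3, a second hydride and the alkene of C4 and C1, held side-on. The ligands on Rh3 at the start include two trimethylphosphine ligands and methanol. Out on the chain, C4 carries a methylene group that runs to a nitrogen of the five-atom ring of a purine, and the other ring of that purine bears a furan through the carbon beside the furan oxygen.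

Which atoms take part? C1-H3 forms, and Rh3-H3 and Rh3-C1 pass into an agostic contact. The bonds of the purine and the furan stay as drawn. In the end drawing, C4 is an alkyl carbon on Rh3 and C1 has become a methyl group.

The drawing leaves us some questions. Does the end state keep any hold on the new methyl group? It is not drawn, but at the end H3 and C1 are still held by Rh3, an agostic contact. Does the alkene have to turn before H3 can go? At the start the alkene is already lined up with the bond from Rh3 to H3. How many ligand arrangements do we have on the board? One arrangement of the ligands was computed. What balances the charge? The complex is a cation with one charge, taken without a counterion.

Now we walk the three points, starting with the atoms that move. In the reactant form Rh3-H3 is 1.57 Å, at the transition state 1.61 Å, in the product form 1.88 Å. Rh3-C1 goes from 2.26 Å through 2.24 Å at the saddle to 2.34 Å. In the product form C1-H3 reads 1.18 Å. The saddle-point length of C1-H3 is left out, as the method fixes it less well. We turn to the alkene carbons. C4-C1 measures 1.42 Å in the transition structure, against 1.38 Å in the reactant form and 1.50 Å in the product form. Rh3-C4 goes from 2.14 Å in the transition state to 2.05 Å in the product form. The angle C4-Rh3-H3 is about 100° in the reactant form, about 85° in the transition structure and 69° in the product form. Then we look across the metal at the phosphorus atoms. Rh3-P2 is 2.39 Å in the reactant form, 2.34 Å at the saddle and 2.24 Å in the product form. At the saddle point Rh3-P6 measures 2.32 Å; it is 2.28 Å in the reactant form and 2.38 Å in the product form.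

That leaves the energies, and we start with how they were built. OrbMol v2 imitates ωB97M-V/def2-TZVPD, and a small network trained at that level on like steps corrected its electronic energies. The electronic energies include no zero-point energy, and a hydrogen moves in this step. We keep one convention on the board. The zero is the first minimum, with gas-phase electronic energy. The step has to clear a barrier of 2.0 kcal/mol. One initial conformer underlies the barrier. The end lies 4.7 kcal/mol below the start. In one direction, forward or back, the barrier lies near the method's error.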